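`CC(=O)[N-:4][N+:1](C)=[CH2:3].N#Cc1cccc([C:5]#[CH:8])c1>>CC(=O)[N:4]1[N:1](C)[CH2:3][C:5](c2cccc(C#N)c2)=[CH:8]1`

`CC(=O)[N-:4][N+:1](C)=[CH2:3].N#CC[C:5]#[CH:8]>>CC(=O)[N:4]1[N:1](C)[CH2:3][C:5](CC#N)=[CH:8]1`

As drawn, from left to right, either reaction is a 1,3-dipolar cycloaddition of an azomethine imine to an alkyne.

The single change between the two structures is the group on C5 of the alkyne: an aromatic ring in the 3-cyanophenyl member, a short open chain in the cyanomethyl member. In the 3-cyanophenyl member, a ring carbon is bonded directly to C5, and the cyano group stands on the ring, meta to that carbon. In the cyanomethyl member, a methylene carbon joins the cyano group to C5. Either way, the varied group stands directly on a reacting atom, and C8 is the next atom along. The azomethine imine is the same molecule in both reactions. Its central atom N1 has a positive formal charge and carries a methyl group. N1 is double-bonded to the methylene carbon C3 and single-bonded to N4, which has the negative formal charge and carries an acetyl group. Each alkyne is terminal, with a hydrogen on C8 and a triple bond between C5 and C8. Two new bonds form in both reactions, C3-C5 and N4-C8, and no bond breaks as drawn. C3-N1 drops to a single bond, and C5-C8 is a double bond in the product. Each product is a neutral five-membered ring with two adjacent nitrogen atoms. The ring runs from N1 through C3, C5, C8 and N4 back to N1, with the methyl group still on N1, the acetyl group on N4 and the varied group on C5.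

Either member's barrier starts from the separated molecules; electronic energy and the gas phase apply to every barrier here; the energies at both levels rest on the geometries optimised at B3LYP-D3(BJ)/def2-SVP; at 1.0 kcal/mol or less a gap counts as too close to call. At B3LYP/def2-SVP the barrier is 15.4 kcal/mol for the 3-cyanophenyl member and 14.3 kcal/mol for the cyanomethyl member, a gap of 1.1 kcal/mol with the cyanomethyl member as the lower. For the 3-cyanophenyl member the barrier at B3LYP-D3(BJ)/def2-SVP is 7.2 kcal/mol, for the cyanomethyl member it is 6.1 kcal/mol; the cyanomethyl member's is the lower by 1.1 kcal/mol. From B3LYP/def2-SVP to B3LYP-D3(BJ)/def2-SVP the 3-cyanophenyl member's barrier moves by -8.2 kcal/mol and the cyanomethyl member's by -8.2 kcal/mol; the gap, the cyanomethyl member's barrier less the 3-cyanophenyl member's, stays at -1.1 kcal/mol: unchanged to the tenth. With 147 pairs of 168 reactions of this class counted, the median size of a barrier's move is 8.2 kcal/mol, that of a gap's move 0.5 kcal/mol; 0.9 kcal/mol or less is the move of eight gaps in ten; of the 104 pairs with a called gap at B3LYP/def2-SVP the order is the same at B3LYP-D3(BJ)/def2-SVP for 94, the other way round for none and too close to call for 10; this pair is among those counted. Where a further pair of the class comes in, carry the gap over from B3LYP/def2-SVP to B3LYP-D3(BJ)/def2-SVP unchanged and allow 0.9 kcal/mol, which covers eight cases of ten; a barrier by itself moves by 8.2 kcal/mol in the median, at least twice as far as a gap (0.5 kcal/mol); these numbers are on the change of level alone, not on how true either level is. This pair's own move of the gap, 0.0 kcal/mol, lies within the 0.9 kcal/mol that covers eight cases of ten; the order of the two holds, with the cyanomethyl member the lower at B3LYP/def2-SVP as at B3LYP-D3(BJ)/def2-SVP.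

How often such an estimate holds was counted on some computed cases of the class; for further cases it may hold less often.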